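What did the forecaster think on seeing the structures? The forecaster pictured a four-centre addition of a carbon-hydrogen bond to the carbonyl group of the acid. It reasoned that the four reacting atoms would have to sit in a tight ring while the chain bent into a second small ring.

What do the drawn structures themselves say? The reactant is `O=C(C[CH2:9]O)[C:3](O)=[O:4]` and the product is `O=C1C[CH:9](O)[C:3]1(O)[OH:4]`. C9 carries a hydroxyl group and the hydrogen H9. C3 is the carbon of the acid group, and O4 is its doubly bonded oxygen. Between reactant and product, C9-C3 forms, O4-H9 forms and C9-H9 breaks. C3-O4 drops to a single bond. The new carbon-carbon bond closes a ring of four carbons that includes the ketone carbon, and C3 bears two hydroxyl groups in the product.

How high did the forecaster think the barrier would be? The forecaster argued that two small rings closing at once should make the step costly. It reasoned that the hydrogen would have to move between carbon and oxygen in an awkward arrangement, and that the carbonyl group at C3 would give up its conjugation. The forecaster judged that the hydroxyl group on C9 and the neighbouring ketone would help only slightly.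

Where did the forecaster place the transition state? The forecaster assumed a product that lies above the reactant, and it concluded that the transition state should be late. The new carbon-carbon bond was expected to be largely made, with the hydrogen expected to be closer to oxygen than to carbon.

What is the geometry of the saddle point? The reacting atoms form a ring of four atoms, and the calculation gives 2.01 Å for C9-C3 and 1.26 Å for O4-H9 and 1.55 Å for C9-H9 at the transition state.

How far has each bond changed there? A word on definitions: bond orders are Wiberg bond orders in the IAO basis and charges are IAO charges, at B3LYP-D3(BJ)/def2-SVP on the data set's geometries. On the two forming bonds: C9-C3 has made 43% of its change in bond order at the transition state, and O4-H9 has made 38% of its change in bond order. On the breaking bond: C9-H9 has made 75% of its change in bond order. For the three as a group, on average the three forming and breaking bonds stand at 52% of their change in bond order. The calculation also gives C3-O4 with a bond order of 1.16.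

How is the charge spread over the four atoms? The calculation puts H9 with a charge of 0.35 e between C9 with a charge of -0.09 e and O4 with a charge of -0.59 e. Next to them stands C3 with a charge of 0.42 e.

What do the energies refer to? For the energies, what follows is electronic energy at B3LYP-D3/TZVP in the gas phase wherever nothing else is named, with each barrier counted from the reactant as the data set optimised it on its own. Bond orders and charges are ours, at B3LYP-D3(BJ)/def2-SVP on the geometries of the RGD1 data set; the energies are that set's own, at B3LYP-D3/TZVP; the set assigned the saddle point to this reaction with a trained classifier, and it reports no path followed from it at a DFT level.

How high is the barrier? The calculation gives a barrier in electronic energy at B3LYP-D3/TZVP in the gas phase (above the reactant as the data set optimised it on its own) that comes to 92.4 kcal/mol.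

Where does the product lie? The calculation gives a reaction energy of 25.7 kcal/mol in electronic energy at B3LYP-D3/TZVP in the gas phase (between the molecules of the two sides, each as the data set optimised it on its own). For the way back it gives a 66.7 kcal/mol reverse barrier in electronic energy at B3LYP-D3/TZVP in the gas phase (above the product as the data set optimised it on its own).

What became of the forecast, item by item? On the barrier: the blind forecast of 64.0 kcal/mol for the barrier in electronic energy at B3LYP-D3/TZVP in the gas phase (above the reactant as the data set optimised it on its own) came out 28.4 kcal/mol too low. On the carbon-carbon distance: the blind forecast of 2.05 Å for C9-C3 at the transition state came out 0.04 Å too long, which counts as a hit. On the oxygen-hydrogen distance: the forecast of 1.25 Å for O4-H9 came out 0.01 Å too short, which counts as a hit. On the position of the transition state: the blind forecast that the transition state would be late does not hold: the transition state is central.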